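The question is how high the barrier of this step is, and what that height depends on when it is quoted in different ways. The step is `COC(OC)[C:10](=[O:3])[CH:8]=[C:5]=[O:6].CO[C:1]#[CH:9]>>COC(OC)[c:10]1[o:3][c:1](OC)[cH:9][c:5](=[O:6])[cH:8]1`. In the left-hand molecule the carbonyl carbon C10 carries O3 and the dimethoxymethyl group. C10 is joined through C8 to the ketene carbon C5, which holds O6. In the alkyne, C1 bears the methoxy group and its neighbour C9 bears a hydrogen. Two bonds form, O3-C1 and C5-C9.

The step drawn here, read from left to right, is a [4+2] cycloaddition of an alpha-oxoketene with an alkyne to a 4H-pyran-4-one.

From these structures the forecaster reasoned that the methoxy oxygen would make C9 strongly nucleophilic. The forecaster expected C5 to be strongly electrophilic. It argued that O3 would then capture C1. It reasoned that this polar match should lower the barrier markedly. The forecaster judged the dimethoxymethyl group to be a weak bystander. For the energy of the whole step, the forecaster reasoned that two high-energy pi bonds would be traded for two sigma bonds. It expected further stabilisation from the pyranone ring.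

How high is the barrier, then? The convention comes first: unless something else is named, an energy here is an electronic energy at ωB97M-V/def2-TZVP on geometries from B3LYP-D3(BJ)/def2-SVP in the gas phase, and a barrier is counted from the separated molecules. For the saddle point, the calculation gives an 11.1 kcal/mol barrier in electronic energy above the separated molecules at ωB97M-V/def2-TZVP//B3LYP-D3(BJ)/def2-SVP in the gas phase. As to that height, the blind forecast of 12.0 kcal/mol for the barrier in electronic energy above the separated molecules at ωB97M-V/def2-TZVP//B3LYP-D3(BJ)/def2-SVP in the gas phase lies 0.9 kcal/mol over the calculated value and counts as a hit.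

The same saddle point carries other numbers in other kinds of energy. Zero-point energy brings a 12.0 kcal/mol barrier in electronic energy with zero-point energy above the separated molecules at ωB97M-V/def2-TZVP//B3LYP-D3(BJ)/def2-SVP in the gas phase. Enthalpy comes next, with an 11.6 kcal/mol barrier in enthalpy above the separated molecules at ωB97M-V/def2-TZVP//B3LYP-D3(BJ)/def2-SVP in the gas phase. The step to free energy yields a 23.8 kcal/mol barrier in free energy (harmonic, 1 atm) above the separated molecules at ωB97M-V/def2-TZVP//B3LYP-D3(BJ)/def2-SVP in the gas phase.

The treatment of low modes after Grimme places the entropy of each vibration between that of a harmonic oscillator and that of a free rotor, the softer vibrations lying nearer the rotor, while zero-point energy and enthalpy stay harmonic. That treatment yields a 24.8 kcal/mol barrier in free energy (low modes after Grimme, 1 atm) above the separated molecules at ωB97M-V/def2-TZVP//B3LYP-D3(BJ)/def2-SVP in the gas phase. A change of standard state leads to a 21.9 kcal/mol barrier in free energy (harmonic, 1 M) above the separated molecules at ωB97M-V/def2-TZVP//B3LYP-D3(BJ)/def2-SVP in the gas phase. Its counterpart is a 22.9 kcal/mol barrier in free energy (low modes after Grimme, 1 M) above the separated molecules at ωB97M-V/def2-TZVP//B3LYP-D3(BJ)/def2-SVP in the gas phase.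

The level of theory is the next thing to vary, on unchanged geometries: with the saddle point and the minima on both sides kept as optimised at B3LYP-D3(BJ)/def2-SVP, the barrier in electronic energy above the separated molecules in the gas phase comes to 4.9 kcal/mol at B3LYP-D3(BJ)/def2-SVP, 10.2 kcal/mol at M06-2X/6-311+G(d,p), 8.7 kcal/mol at ωB97X-D/def2-SVP, 11.8 kcal/mol at ωB97X-D/def2-TZVP and 11.1 kcal/mol at ωB97M-V/def2-TZVP. Written as shifts, set against B3LYP-D3(BJ)/def2-SVP, M06-2X/6-311+G(d,p)//B3LYP-D3(BJ)/def2-SVP raises the barrier, counted from the separated molecules, by 5.3 kcal/mol, both in electronic energy in the gas phase. In the same terms, set against B3LYP-D3(BJ)/def2-SVP, ωB97X-D/def2-SVP//B3LYP-D3(BJ)/def2-SVP raises the barrier, counted from the separated molecules, by 3.8 kcal/mol, both in electronic energy in the gas phase. The third shift is this: set against B3LYP-D3(BJ)/def2-SVP, ωB97X-D/def2-TZVP//B3LYP-D3(BJ)/def2-SVP raises the barrier, counted from the separated molecules, by 6.9 kcal/mol, both in electronic energy in the gas phase.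

Solvent models come last. One pair gives this: going from the gas phase to a conductor-like polarizable continuum model of acetonitrile at B3LYP-D3(BJ)/def2-SVP, in electronic energy, raises the barrier, counted from the separated molecules, by 2.2 kcal/mol, and going from the gas phase to the SMD (solvation model based on density) continuum model of acetonitrile at B3LYP-D3(BJ)/def2-SVP, in electronic energy, raises the barrier, counted from the separated molecules, by 2.3 kcal/mol. The other pair completes the account: going from the gas phase to a conductor-like polarizable continuum model of toluene at B3LYP-D3(BJ)/def2-SVP, in electronic energy, raises the barrier, counted from the separated molecules, by 1.2 kcal/mol, and going from the gas phase to the SMD (solvation model based on density) continuum model of toluene at B3LYP-D3(BJ)/def2-SVP, in electronic energy, raises the barrier, counted from the separated molecules, by 1.4 kcal/mol.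

The step leads on to the product `COc1cc(=O)cc(C(OC)OC)o1`. The path ends with a reaction energy in electronic energy between the minima at the two ends of the path at ωB97M-V/def2-TZVP//B3LYP-D3(BJ)/def2-SVP in the gas phase that comes to -64.3 kcal/mol. The geometry's own level has a reaction energy in electronic energy between the minima at the two ends of the path at B3LYP-D3(BJ)/def2-SVP in the gas phase that comes to -66.3 kcal/mol. The two sides show a reaction energy in electronic energy between the separate, relaxed molecules of the two sides at ωB97M-V/def2-TZVP//B3LYP-D3(BJ)/def2-SVP in the gas phase that comes to -69.0 kcal/mol. The blind forecast of -55.0 kcal/mol for the reaction energy in electronic energy between the separate, relaxed molecules of the two sides at ωB97M-V/def2-TZVP//B3LYP-D3(BJ)/def2-SVP in the gas phase lies 14.0 kcal/mol over the calculated value.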